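The problem concerns the fragmentation `[H]/N=[N:2]\[C:6](O)(/C(N)=N\[H])[O:4][CH3:7]>>[H]/N=[N:2]/[CH3:7].[H]/N=C(/N)[C:6](O)=[O:4]`, in which one molecule gives two. How high is the barrier above the reactant, and where does the transition state stand between the two sides? The RGD1 data set gives the saddle point and the energies: electronic energies at B3LYP-D3/TZVP in the gas phase, each side as the set optimised it, each molecule on its own. Ours, on the set's geometries, are the bond orders (Wiberg, IAO basis) and the IAO charges, at B3LYP-D3(BJ)/def2-SVP. The set assigned the saddle point to this reaction with a trained classifier, and it reports no path followed from it at a DFT level.

The drawn structures fix the bookkeeping. In the reactant, C6 carries the diazenyl nitrogen N2, a hydroxyl group, the amidine carbon and the methoxy oxygen O4, which in turn bears the methyl carbon C7. In the products, C7 sits on N2 and C6 belongs to a carboxylic acid group. So C7-N2 forms, C7-O4 breaks, N2-C6 breaks, and C6-O4 rises to a double bond. The four reacting atoms close a ring of four atoms at the saddle point.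

The forecaster reasoned that a methyl carbon bonded partly to both heteroatoms from one side would have a poor angle between entering and leaving atom, and it expected a costly step for that reason. It expected the gain of a carbonyl group and the donation from the hydroxyl group to ease this only in part. The forecaster pictured cationic character on C6, supported by its two oxygen atoms, and it inferred that N2-C6 should be strongly stretched. The new bond to the methyl group was expected to remain long, as for a methyl group between two heteroatoms.

For the height of the step the calculation gives a barrier above the reactant that comes to 54.9 kcal/mol. The blind forecast of 68.0 kcal/mol for the barrier was 13.1 kcal/mol too high. The balance of the two sides is a -4.5 kcal/mol reaction energy, and the way back has a reverse barrier of 59.4 kcal/mol above the separate products.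

The geometry of the four-atom ring comes next: the optimised saddle point has C7-N2 at 2.15 Å and C7-O4 at 2.12 Å and N2-C6 at 1.63 Å at the transition state. On the new bond, the forecast of 2.10 Å for C7-N2 was 0.05 Å too short, which counts as a hit. The forecast of 2.30 Å for N2-C6 was 0.67 Å too long. The bond orders speak to the two breaking bonds: the bond order of C7-O4 at the transition state, 0.40, is smaller than that of N2-C6, 0.71. As shares of change, on average the three forming and breaking bonds stand at 41% of their change in bond order at the transition state, and the transition state is central.

Answer: a barrier of 54.9 kcal/mol above the reactant at B3LYP-D3/TZVP; a central transition state.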